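Start with the drawing and the groups on the atoms that react: `CCC/[C:9](C)=[S+:7]/[O-:3].C[C:8]#[C:2]C(F)(F)F>>CCC[C@:9]1(C)[S:7][O:3][C:8](C)=[C:2]1C(F)(F)F`. The step drawn here, read from left to right, is a 1,3-dipolar cycloaddition of a sulfine (a thiocarbonyl oxide) to an alkyne.

The sulfine `CCC/[C:9](C)=[S+:7]/[O-:3]` stands on the left. Its carbon, C9, carries a methyl group and a propyl chain and is double-bonded to sulfur S7. S7 carries oxygen O3 by a single bond, and the drawing puts a positive formal charge on S7 and a negative one on O3. The alkyne `C[C:8]#[C:2]C(F)(F)F` has a triple bond between C8 and C2. C8 bears a methyl group and C2 bears a trifluoromethyl group, and neither alkyne carbon carries a hydrogen.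

C9 and O3 are the two ends of the sulfine that take up the alkyne. C9 bonds to C2, the carbon with the trifluoromethyl group, and O3 bonds to C8, the carbon with the methyl group. The new bonds are therefore C9-C2, between two carbons, and O3-C8, between oxygen and carbon. C9-S7 drops to a single bond and C2-C8 drops to a double bond. S7-O3 is drawn as a single bond on both sides of the arrow. At the saddle point the reacting atoms form a ring of five atoms.

The product `CCC[C@:9]1(C)[S:7][O:3][C:8](C)=[C:2]1C(F)(F)F` is an uncharged five-membered ring with sulfur and oxygen as neighbours. C9 now bears four different groups, methyl, propyl, S7 and C2, and is drawn as a stereocentre of one set handedness. C8 now bears O3 beside its methyl group, and C2 bears C9 beside its trifluoromethyl group.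

Counted from the separated molecules: electronic energies, gas phase, geometries from B3LYP-D3(BJ)/def2-SVP throughout. At B3LYP-D3(BJ)/def2-SVP this step's barrier is 9.6 kcal/mol, at B3LYP-D3(BJ)/def2-TZVP 18.9 kcal/mol: a move by +9.3 kcal/mol. In its class, 511 steps computed alike, the same change comes to +8.2 kcal/mol in the median and to between +6.9 kcal/mol and +9.8 kcal/mol in eight of ten: this step lies inside that span. For a next step of this class computed alike: add the class's median to the barrier at B3LYP-D3(BJ)/def2-SVP and allow for 1.6 kcal/mol: so near the sum came to the barrier at B3LYP-D3(BJ)/def2-TZVP in eight of ten or more of these steps. This step's own sum, 17.8 kcal/mol, misses its barrier at B3LYP-D3(BJ)/def2-TZVP by 1.1 kcal/mol: within the allowance.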